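Take the bonds that have to change in `C[C:4](=O)[C@:6]1(C)[CH:3]=[CH:5][C:8](c2ncco2)=[CH:1]1>>C[C:4](=O)[C@H:3]1[C:6](C)=[CH:1][C:8](c2ncco2)=[CH:5]1`: C4-C3 has to form and C4-C6 has to break. C4 is the carbonyl carbon of the acetyl group, and you see it move from C6, which also carries the methyl group, to its ring neighbour C3. As drawn, from left to right, this step is a [1,5]-sigmatropic shift of an acyl group around a cyclopentadiene ring.

The ring of the reactant has five carbon atoms, and an oxazole ring stands on C8. What happens to the double bonds of the ring? Read them off the two drawings. In the reactant they are C3-C5 and C8-C1, and in the product they are C6-C1 and C5-C8. C3-C5 drops to a single bond, C8-C1 drops to a single bond, C6-C1 rises to a double bond and C5-C8 rises to a double bond.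

That is what the step has to do. What is still open? How high does the saddle point between these two structures stand, and if someone quotes you one barrier for it, what exactly have they quoted? Does the number stay put when the level of theory changes on the same geometries? Does it move when a solvent surrounds the molecule? And where does the step end up in energy?

Let us settle what the word means in this lecture. Unless something else is named, barriers are counted from the reactant at its lowest located minimum and given in electronic energy, in the gas phase, at ωB97M-V/def2-TZVP//B3LYP-D3(BJ)/def2-SVP. The calculation gives this shift a 21.8 kcal/mol barrier in electronic energy above the reactant at its lowest located minimum at ωB97M-V/def2-TZVP//B3LYP-D3(BJ)/def2-SVP in the gas phase.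

Is that the barrier? It is one number for this saddle point, and the same saddle point carries others. Keep the structures and change just the way the energy is evaluated. One set of structures, the saddle point and the minima on both sides as optimised at B3LYP-D3(BJ)/def2-SVP, gives a barrier in electronic energy above the reactant at its lowest located minimum in the gas phase of 19.0 kcal/mol at B3LYP-D3(BJ)/def2-SVP, 19.0 kcal/mol at B3LYP/6-31G(d), 19.1 kcal/mol at B3LYP-D3(BJ)/6-31G(d), 20.1 kcal/mol at M06-2X/6-311+G(d,p) and 21.8 kcal/mol at ωB97M-V/def2-TZVP.

Now compare the values with the level that supplied the geometries, one at a time. In electronic energy in the gas phase, the change from B3LYP-D3(BJ)/def2-SVP to B3LYP/6-31G(d)//B3LYP-D3(BJ)/def2-SVP moves the barrier, counted from the reactant at its lowest located minimum, by 0.0 kcal/mol: the two values count as about the same. And the next one? In electronic energy in the gas phase, the change from B3LYP-D3(BJ)/def2-SVP to B3LYP-D3(BJ)/6-31G(d)//B3LYP-D3(BJ)/def2-SVP moves the barrier, counted from the reactant at its lowest located minimum, by 0.1 kcal/mol: the two values count as about the same. What about the third? In electronic energy in the gas phase, the change from B3LYP-D3(BJ)/def2-SVP to M06-2X/6-311+G(d,p)//B3LYP-D3(BJ)/def2-SVP raises the barrier, counted from the reactant at its lowest located minimum, by 1.1 kcal/mol.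

Last comes the medium, with two solvents and two continuum models for each. Going from the gas phase to a conductor-like polarizable continuum model of acetonitrile at B3LYP-D3(BJ)/def2-SVP, in electronic energy, moves the barrier, counted from the reactant at its lowest located minimum, by 0.6 kcal/mol: the two values count as about the same. And with the other model? Going from the gas phase to the SMD (solvation model based on density) continuum model of acetonitrile at B3LYP-D3(BJ)/def2-SVP, in electronic energy, moves the barrier, counted from the reactant at its lowest located minimum, by 0.5 kcal/mol: the two values count as about the same. Now the second solvent. Going from the gas phase to a conductor-like polarizable continuum model of toluene at B3LYP-D3(BJ)/def2-SVP, in electronic energy, moves the barrier, counted from the reactant at its lowest located minimum, by 0.3 kcal/mol: the two values count as about the same. Its other model? Going from the gas phase to the SMD (solvation model based on density) continuum model of toluene at B3LYP-D3(BJ)/def2-SVP, in electronic energy, moves the barrier, counted from the reactant at its lowest located minimum, by 0.2 kcal/mol: the two values count as about the same.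

One question remains: where does the step lead? The step has a -2.2 kcal/mol reaction energy in electronic energy between the minima at the two ends of the path at B3LYP-D3(BJ)/def2-SVP in the gas phase. The path shows a -1.6 kcal/mol reaction energy in electronic energy between the minima at the two ends of the path at ωB97M-V/def2-TZVP//B3LYP-D3(BJ)/def2-SVP in the gas phase.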